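How high is the barrier of this reaction, and how far does that barrier differ from one surrounding to another?

Good question, and we can take it slowly, starting from the three reacting carbons in `[Cl:1][C:9][Cl:5].FC(F)C[C:8]#[CH:7]>>FC(F)C[C:8]1=[CH:7][C@:9]1([Cl:1])[Cl:5]`. C9 carries the two chlorines, Cl1 and Cl5, and nothing else. It has just two bonds as drawn, and it bears no hydrogen. C7 is the end of the triple bond and carries its hydrogen. C8 is the inner end of that triple bond and carries a methylene group, and the carbon beyond that methylene bears two fluorines and one hydrogen. So neither fluorine stands on a reacting atom or on a neighbour of one. The two ends of the triple bond carry different groups, a hydrogen on C7 and a carbon chain on C8.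

Now look at the two sides of the arrow. On the right, C9 has four bonds: the same two chlorines, plus one to C7 and one to C8. So two bonds form, C9-C7 and C9-C8, and both end on the same carbon in the same step. C7-C8 is triple on the left and double on the right. The product holds a three-membered ring, a cyclopropene, and one corner of that ring bears both chlorines. C7 keeps its hydrogen, and the chain on C8 is drawn unchanged on both sides. No atom leaves, so the product holds every atom of both reactants. The height of the barrier is something the drawing cannot give, so we turn to the calculation.

No structure was relaxed in a solvent: each number there rests on single points at the gas-phase geometries and is set against the gas phase; energies are electronic, at B3LYP-D3(BJ)/def2-SVP, the barrier counted from the complex of the two partners; 0.5 kcal/mol or less counts as about the same. The calculation finds a barrier of 3.9 kcal/mol in the gas phase. With the conductor-like model, acetonitrile raises the barrier by 0.1 kcal/mol; toluene raises it by 0.1 kcal/mol: both count as about the same as in the gas phase. With SMD, acetonitrile lowers the barrier by 0.5 kcal/mol; toluene lowers it by 0.4 kcal/mol: both count as about the same as in the gas phase. Between the conductor-like model and SMD the barrier differs most for acetonitrile: by 0.6 kcal/mol, SMD's being the lower. The charges are IAO charges. The labelled atoms are the carbene carbon C9 with its chlorines Cl1 and Cl5 and the alkyne carbons C7 and C8; at them C9-C7 and C9-C8 form, and C7-C8 is triple on the left and double on the right. The labelled atoms bear 0.14 e less charge, whatever its sign, at the transition state than at the reactant end of the path. Of every 100 steps computed alike whose labelled atoms bear over 0.10 e less charge, signs aside, at the transition state, acetonitrile in the conductor-like model lowers the barrier in 31, leaves it about the same in 35 and raises it in 34: this step is one of the 35 with about the same barrier; in SMD acetonitrile leaves this step's barrier about the same.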